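One bond has to be made and none has to break in `[OH+]=C([C:6](C(F)(F)F)=[CH2:2])[C:4](C(F)(F)F)=[CH2:3]>>OC1=[C:4](C(F)(F)F)[CH2:3][CH2:2][C+:6]1C(F)(F)F`: the new bond is C2-C3, and it joins the two methylene carbons. C2-C6 drops to a single bond. C4-C3 drops to a single bond. As drawn, from left to right, this step is a Nazarov cyclisation.

The left-hand structure is an open chain with a positive charge on its oxygen. That oxygen carries a hydrogen and is doubly bonded to a central carbon. The central carbon is joined to C4 and to C6. Each of these two atoms bears a trifluoromethyl group and a methylene end, C3 on C4 and C2 on C6.

The right-hand structure holds a five-membered ring. Its members are C2, C3, C4, C6 and the carbon that bears the oxygen. There the oxygen is a hydroxyl group, joined by a single bond. C4 is doubly bonded to the carbon that bears that hydroxyl group, and the formal positive charge stands on C6. The trifluoromethyl groups stay on C4 and C6, and C2 and C3 are methylene groups in both drawings. The drawings name the atoms and leave the energies and distances open.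

In the numbers that come now, barriers are counted from the minimum at the reactant end of the path; unless something else is named they are given in electronic energy, in the gas phase, at B3LYP-D3(BJ)/def2-SVP. Throughout, the bond orders are of Wiberg's kind, in the IAO basis. The path has a single stage.

Where on that path does the transition state lie? The transition state lies at 49% of the stretch of the path in which the bonds change.

How far apart are C2 and C3 at that saddle point, and at what energy? At 49% of the stretch of the path in which the bonds change the electronic energy at B3LYP-D3(BJ)/def2-SVP in the gas phase is 19.5 kcal/mol above the minimum at the reactant end of the path, with C2-C3 at 2.07 Å (bond order 0.45).

How high is the barrier that the step has to pass? The calculation gives a barrier in electronic energy above the minimum at the reactant end of the path at B3LYP-D3(BJ)/def2-SVP in the gas phase that comes to 19.5 kcal/mol. Beside it stands a barrier in electronic energy above the minimum at the reactant end of the path at ωB97M-V/def2-TZVP//B3LYP-D3(BJ)/def2-SVP in the gas phase that comes to 20.1 kcal/mol.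

How far has the change of the bonds come at the transition state? Judged by how far the bond change has come at the transition state, 43% (under 40% early, over 60% late), the transition state is central; the per cent of the stretch says where it lies on the way, which is another measure.

And where does C2-C3 reach half of its change? C2-C3 reaches half of its change at 54% of the stretch of the path in which the bonds change.

Now the bond to look at is again C2-C3, at the close of the stretch in which the bonds change. At 100% of the stretch of the path in which the bonds change the electronic energy at B3LYP-D3(BJ)/def2-SVP in the gas phase is 2.9 kcal/mol above the minimum at the reactant end of the path, with C2-C3 at 1.56 Å (bond order 0.95). The point at 100% of that stretch is not the path's end: its energy stands 5.9 kcal/mol above the minimum at the product end of the path. The calculation finds a -3.0 kcal/mol reaction energy in electronic energy between the minima at the two ends of the path at B3LYP-D3(BJ)/def2-SVP in the gas phase.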